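Start with the drawing, `C/[CH:3]=[CH:1]/[CH:7]=[CH:6]/Cl.CCOC[CH:9]=[O:8]>>CCOC[C@H:9]1[C@@H:6](Cl)[CH:7]=[CH:1][C@@H:3](C)[O:8]1`, and see which groups sit on the reacting atoms. C3 carries a methyl group and C6 carries the chlorine, with C1 and C7 between them in the chain. C9 is the aldehyde carbon, it carries the ethoxymethyl group, and O8 is its double-bonded oxygen.

Which bonds must change? C6-C9 forms and C3-O8 forms, which closes a six-membered ring. C9-O8 drops to a single bond, C1-C3 and C6-C7 drop to single bonds, and C7-C1 rises to a double bond.

As drawn, from left to right, this step is a hetero-Diels-Alder reaction of a diene with a heterodienophile.

What would you guess from the structures alone? The forecaster judged the electronic match of the partners to be poor. It reasoned that the aldehyde carbonyl was only mildly activated. The forecaster thought the diene was neither rich nor poor. The forecaster concluded that this poor match would set the barrier. For the overall energy, the forecaster reasoned that a strong carbonyl pi bond and one carbon-carbon pi bond would be traded for two sigma bonds. The step should release energy, though less than an all-carbon cycloaddition would.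

So how high is the climb? The level is ωB97M-V/def2-TZVP//B3LYP-D3(BJ)/def2-SVP in the gas phase, the energies are given in electronic energy and a barrier is counted from the separated molecules, unless something else is named. The calculation gives a barrier of 20.4 kcal/mol in electronic energy above the separated molecules at ωB97M-V/def2-TZVP//B3LYP-D3(BJ)/def2-SVP in the gas phase. The blind forecast of 27.0 kcal/mol for the barrier in electronic energy above the separated molecules at ωB97M-V/def2-TZVP//B3LYP-D3(BJ)/def2-SVP in the gas phase was 6.6 kcal/mol too high.

That is one number for one saddle point, so now you walk through the kinds of energy. Next comes a barrier of 22.6 kcal/mol in electronic energy with zero-point energy above the separated molecules at ωB97M-V/def2-TZVP//B3LYP-D3(BJ)/def2-SVP in the gas phase. Then you meet a barrier of 21.6 kcal/mol in enthalpy above the separated molecules at ωB97M-V/def2-TZVP//B3LYP-D3(BJ)/def2-SVP in the gas phase. The step to free energy brings a barrier of 36.7 kcal/mol in free energy (harmonic, 1 atm) above the separated molecules at ωB97M-V/def2-TZVP//B3LYP-D3(BJ)/def2-SVP in the gas phase.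

What about the soft vibrations? Grimme's treatment gives each vibration an entropy between that of a harmonic oscillator and that of a free rotor, closer to the rotor the softer the vibration, while zero-point energy and enthalpy stay harmonic. That treatment yields a barrier of 37.1 kcal/mol in free energy (low modes after Grimme, 1 atm) above the separated molecules at ωB97M-V/def2-TZVP//B3LYP-D3(BJ)/def2-SVP in the gas phase.

Now change the standard state. The harmonic count stands at a barrier of 34.8 kcal/mol in free energy (harmonic, 1 M) above the separated molecules at ωB97M-V/def2-TZVP//B3LYP-D3(BJ)/def2-SVP in the gas phase. The low-mode count comes to a barrier of 35.2 kcal/mol in free energy (low modes after Grimme, 1 M) above the separated molecules at ωB97M-V/def2-TZVP//B3LYP-D3(BJ)/def2-SVP in the gas phase.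

And where do you start counting? So far the zero has been the separated molecules. The other zero is the complex of the two partners, and there you find a barrier of 24.4 kcal/mol in electronic energy above the complex of the two partners at ωB97M-V/def2-TZVP//B3LYP-D3(BJ)/def2-SVP in the gas phase. With that same zero, the harmonic free-energy count stands at a barrier of 29.3 kcal/mol in free energy (harmonic, 1 M) above the complex of the two partners at ωB97M-V/def2-TZVP//B3LYP-D3(BJ)/def2-SVP in the gas phase.

Where does the step lead?

The step has a reaction energy that comes to -30.2 kcal/mol in electronic energy between the separate, relaxed molecules of the two sides at ωB97M-V/def2-TZVP//B3LYP-D3(BJ)/def2-SVP in the gas phase. The blind forecast of -18.0 kcal/mol for the reaction energy in electronic energy between the separate, relaxed molecules of the two sides at ωB97M-V/def2-TZVP//B3LYP-D3(BJ)/def2-SVP in the gas phase was 12.2 kcal/mol too high. The path has a reaction energy that comes to -18.9 kcal/mol in electronic energy between the minima at the two ends of the path at ωB97M-V/def2-TZVP//B3LYP-D3(BJ)/def2-SVP in the gas phase. The geometry calculation has a reaction energy that comes to -15.7 kcal/mol in electronic energy between the minima at the two ends of the path at B3LYP-D3(BJ)/def2-SVP in the gas phase.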